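Question: what barrier does the step `[CH:1]#[CH:2].C[Si](C)(C)C[S:4][OH:6]>>C[Si](C)(C)C[S@@:4]([CH:2]=[CH2:1])=[O:6]` have, and what does it tell us about a next step of its class? In `C[Si](C)(C)C[S:4][OH:6]`, S4 bears the hydroxyl group, O6 with H6, and a methylene group that carries the trimethylsilyl group. In `[CH:1]#[CH:2]`, C1 and C2 each bear one hydrogen and are joined by a triple bond. The step drawn here, read from left to right, is a syn addition of a sulfenic acid to an alkyne over five centres, giving the vinyl sulfoxide. C2-S4 forms, C1-H6 forms, and O6-H6 breaks. C1-C2 drops to a double bond. In the product, S4 bears O6 through a double bond, the methylene group and the new vinyl group; C2 bears S4 and one hydrogen, and C1 bears two hydrogens, one of them the former H6. Both barriers are electronic energies in the gas phase, counted from the separated molecules, on geometries from B3LYP-D3(BJ)/def2-SVP. This step's barrier reads 11.8 kcal/mol at B3LYP/def2-SVP and 6.3 kcal/mol at B3LYP-D3(BJ)/def2-SVP, a move by -5.5 kcal/mol. In its class 338 steps are computed alike, median move -6.4 kcal/mol; eight of ten moves range from -9.1 kcal/mol to -5.1 kcal/mol: this step lies inside that span. For a next step of this class computed alike: add the class's median to the barrier at B3LYP/def2-SVP and allow for 2.7 kcal/mol: in eight of ten or more of these steps the sum lay that near the barrier at B3LYP-D3(BJ)/def2-SVP. With no median added, this step's two barriers, 11.8 kcal/mol and 6.3 kcal/mol, are 5.5 kcal/mol apart; once the median is added the distance is 0.9 kcal/mol (the sum: 5.4 kcal/mol): within the allowance. The 338 steps counted include this step.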